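Name the bonds that have to be made and broken, by their labels, in this reaction: `CC(=O)[C@H:5]([CH2:3]c1ccccc1)[O:2][CH:1]=[O:8]>>CC(=O)/[CH:5]=[CH:3]/c1ccccc1.[O:2]=[CH:1][OH:8]`. The step drawn here, read from left to right, is an ester pyrolysis (syn elimination of an acid from a carboxylic or carbonic ester). What do you find? One bond forms, H3-O8, and two break, H3-C3 and C5-O2.

Now take the reactant, `CC(=O)[C@H:5]([CH2:3]c1ccccc1)[O:2][CH:1]=[O:8]`. What is this molecule? It is a formate ester: O2 links C5 to the formyl carbon C1, and C1 carries one hydrogen and O8, its doubly bonded oxygen. C5 is a stereocentre as drawn. Besides O2, it bears an acetyl group, one hydrogen and C3. C3 is a methylene carbon, and it bears a phenyl group, H3 and a second hydrogen. None of the bonds inside the acetyl group or the phenyl group stands among those that change.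

Where does H3 go? It leaves C3 and ends up on O8, the carbonyl oxygen of the formate, in the same step in which C5-O2 breaks. At the saddle point the reacting atoms, H3, C3, C5, O2, C1 and O8, form a ring of six atoms, with the acetyl carbonyl group s-cis to the forming C3-C5 double bond.

What comes out? Two molecules. In `CC(=O)/[CH:5]=[CH:3]/c1ccccc1`, C3-C5 rises to a double bond, drawn trans, and C3 now bears the phenyl group and one hydrogen, C5 the acetyl group and one hydrogen. In `[O:2]=[CH:1][OH:8]`, formic acid, O2-C1 rises to a double bond, C1-O8 drops to a single bond, and O8 bears the former H3.

On geometries from B3LYP-D3(BJ)/def2-SVP throughout: electronic energies in the gas phase, with barriers from the reactant at its lowest located minimum. This step's barrier reads 44.7 kcal/mol at B3LYP/def2-SVP and 45.3 kcal/mol at B3LYP-D3(BJ)/def2-SVP, a move by +0.6 kcal/mol. The class's own record, 151 steps computed alike: a median move of -0.2 kcal/mol, eight of ten from -1.1 kcal/mol to +0.7 kcal/mol: this step lies inside that span. A small median move, -0.2 kcal/mol: what counts on a next step of this class computed alike is the allowance, 0.9 kcal/mol around the barrier at B3LYP/def2-SVP with the median added: it held in eight of ten or more of these steps. This step's own sum, 44.5 kcal/mol, misses its barrier at B3LYP-D3(BJ)/def2-SVP by 0.8 kcal/mol: within the allowance; without the median added the miss is 0.6 kcal/mol; this step is itself among the 151 steps counted.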